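`CS[C:4](=[S:1])[O:8][C@@H:7](C)[CH2:9]Cc1cccnc1`

A: On C4 sit a methylthio group, S1 and O8. O8 leads on to C7, which carries a methyl group, and the neighbouring C9 holds H9 and a pyridylmethyl group. The step as drawn is `CS[C:4](=[S:1])[O:8][C@@H:7](C)[CH2:9]Cc1cccnc1>>CS[C:4]([SH:1])=[O:8].C/[CH:7]=[CH:9]\Cc1cccnc1`.

B: Which bonds must change?

A: H9-S1 forms, while H9-C9 and C7-O8 break. C9-C7 rises to a double bond, O8-C4 rises to a double bond, and C4-S1 drops to a single bond. S1, C4, O8, C7, C9 and H9 make up a ring of six atoms at the transition state.

B: So what is this step?

A: As drawn, from left to right, this step is a Chugaev elimination.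

B: What would one expect from the structures alone?

A: The forecaster reasoned that the saddle point must carry partly broken H9-C9 and C7-O8 bonds at once. The forecaster mistakenly argued that the negative charge on the leaving group would spread over both sulfur atoms and the oxygen, though resonance shares that charge only between S1 and O8. It thought S1 should be a good proton acceptor. It assumed the pyridylmethyl group would act as an ordinary alkyl group. It expected the change from thiocarbonyl to carbonyl to outweigh the weak H9-S1 bond, and it expected the electronic energy to go downhill.

B: How high is the climb?

A: Unless something else is named, an energy here is an electronic energy at ωB97M-V/def2-TZVP on geometries from B3LYP-D3(BJ)/def2-SVP in the gas phase and a barrier is counted from the reactant at its lowest located minimum. For this saddle point the calculation gives a barrier of 45.1 kcal/mol at ωB97M-V/def2-TZVP//B3LYP-D3(BJ)/def2-SVP in the gas phase, in electronic energy, above the reactant at its lowest located minimum. The blind forecast of 36.0 kcal/mol for the barrier in electronic energy above the reactant at its lowest located minimum at ωB97M-V/def2-TZVP//B3LYP-D3(BJ)/def2-SVP in the gas phase proved 9.1 kcal/mol too low.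

B: What do other levels give?

A: Level after level on the same structures (the saddle point and the minima on both sides, from B3LYP-D3(BJ)/def2-SVP), the barrier in electronic energy above the reactant at its lowest located minimum in the gas phase reads 38.2 kcal/mol at B3LYP-D3(BJ)/def2-SVP, 39.5 kcal/mol at B3LYP/6-31G(d), 45.9 kcal/mol at M06-2X/6-311+G(d,p), 49.3 kcal/mol at M06-2X/6-31G(d) and 45.1 kcal/mol at ωB97M-V/def2-TZVP.

B: And counted against the level of the geometry?

A: From B3LYP-D3(BJ)/def2-SVP to B3LYP/6-31G(d)//B3LYP-D3(BJ)/def2-SVP the barrier, counted from the reactant at its lowest located minimum, rises by 1.3 kcal/mol; both barriers are in electronic energy in the gas phase. Next, from B3LYP-D3(BJ)/def2-SVP to M06-2X/6-311+G(d,p)//B3LYP-D3(BJ)/def2-SVP the barrier, counted from the reactant at its lowest located minimum, rises by 7.7 kcal/mol; both barriers are in electronic energy in the gas phase. Then, from B3LYP-D3(BJ)/def2-SVP to M06-2X/6-31G(d)//B3LYP-D3(BJ)/def2-SVP the barrier, counted from the reactant at its lowest located minimum, rises by 11.1 kcal/mol; both barriers are in electronic energy in the gas phase.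

B: What about a continuum medium around the molecule?

A: Two media appear, each in two models. Going from the gas phase to a conductor-like polarizable continuum model of toluene at B3LYP-D3(BJ)/def2-SVP, in electronic energy, lowers the barrier, counted from the reactant at its lowest located minimum, by 1.4 kcal/mol, and going from the gas phase to the SMD (solvation model based on density) continuum model of toluene at B3LYP-D3(BJ)/def2-SVP, in electronic energy, lowers the barrier, counted from the reactant at its lowest located minimum, by 1.3 kcal/mol.

B: And the second medium?

A: Going from the gas phase to a conductor-like polarizable continuum model of acetonitrile at B3LYP-D3(BJ)/def2-SVP, in electronic energy, lowers the barrier, counted from the reactant at its lowest located minimum, by 2.8 kcal/mol, and going from the gas phase to the SMD (solvation model based on density) continuum model of acetonitrile at B3LYP-D3(BJ)/def2-SVP, in electronic energy, lowers the barrier, counted from the reactant at its lowest located minimum, by 2.8 kcal/mol.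

B: Where does the step lead?

A: The path ends on a reaction energy of 12.8 kcal/mol at ωB97M-V/def2-TZVP//B3LYP-D3(BJ)/def2-SVP in the gas phase, in electronic energy, between the minima at the two ends of the path. The geometry's own level has a reaction energy of 11.4 kcal/mol at B3LYP-D3(BJ)/def2-SVP in the gas phase, in electronic energy, between the minima at the two ends of the path. The step closes with a reaction energy of 16.9 kcal/mol at ωB97M-V/def2-TZVP//B3LYP-D3(BJ)/def2-SVP in the gas phase, in electronic energy, between the separate, relaxed molecules of the two sides. The blind forecast of -7.0 kcal/mol for the reaction energy in electronic energy between the separate, relaxed molecules of the two sides at ωB97M-V/def2-TZVP//B3LYP-D3(BJ)/def2-SVP in the gas phase proved 23.9 kcal/mol too low.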